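`C[SiH:3](C)[CH2:4][C:8](c1ccccc1)=[O:1]`

Two groups flank the methylene carbon C4 in the reactant as drawn: on one side Si3, which carries two methyl groups and one hydrogen, and on the other C8, the carbonyl carbon, which bears a phenyl ring and the double-bonded O1. The reaction is drawn as `C[SiH:3](C)[CH2:4][C:8](c1ccccc1)=[O:1]>>C[SiH:3](C)[O:1][C:8](c1ccccc1)=[CH2:4]`. In the product, Si3 stands on O1, and C4 is a methylene end doubly bonded to C8, which keeps its phenyl ring. The step drawn here, read from left to right, is a 1,3-shift of a silyl group from carbon to oxygen. In the same step, Si3-O1 forms and Si3-C4 breaks, while C4-C8 rises to a double bond and C8-O1 drops to a single bond.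

How high is the saddle point between these two structures? How does that figure vary with the method used for the energy, on unchanged geometries? What does a continuum medium do to it? And where does the step end, counted from its start?

One convention comes ahead of any figure: what follows is electronic energy at ωB97M-V/def2-TZVP on geometries from B3LYP-D3(BJ)/def2-SVP in the gas phase wherever nothing else is named, with each barrier counted from the reactant at its lowest located minimum. For the saddle point joining the two structures, the calculation finds a 28.1 kcal/mol barrier in electronic energy above the reactant at its lowest located minimum at ωB97M-V/def2-TZVP//B3LYP-D3(BJ)/def2-SVP in the gas phase.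

The same saddle point carries other figures when the energy is taken by other methods. With the saddle point and the minima on both sides kept as optimised at B3LYP-D3(BJ)/def2-SVP, the barrier in electronic energy above the reactant at its lowest located minimum in the gas phase comes to 31.9 kcal/mol at B3LYP-D3(BJ)/def2-SVP, 30.1 kcal/mol at B3LYP-D3(BJ)/def2-TZVP, 30.6 kcal/mol at M06-2X/6-31G(d), 30.8 kcal/mol at PBE0-D3(BJ)/def2-SVP and 28.1 kcal/mol at ωB97M-V/def2-TZVP. Each of these can also be read against the level of the geometries. Taken in turn, set against B3LYP-D3(BJ)/def2-SVP, B3LYP-D3(BJ)/def2-TZVP//B3LYP-D3(BJ)/def2-SVP lowers the barrier, counted from the reactant at its lowest located minimum, by 1.8 kcal/mol, both in electronic energy in the gas phase. Next, set against B3LYP-D3(BJ)/def2-SVP, M06-2X/6-31G(d)//B3LYP-D3(BJ)/def2-SVP lowers the barrier, counted from the reactant at its lowest located minimum, by 1.3 kcal/mol, both in electronic energy in the gas phase. Likewise, set against B3LYP-D3(BJ)/def2-SVP, PBE0-D3(BJ)/def2-SVP//B3LYP-D3(BJ)/def2-SVP lowers the barrier, counted from the reactant at its lowest located minimum, by 1.1 kcal/mol, both in electronic energy in the gas phase.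

The third question comes next. For the polar pair, going from the gas phase to a conductor-like polarizable continuum model of acetonitrile at B3LYP-D3(BJ)/def2-SVP, in electronic energy, raises the barrier, counted from the reactant at its lowest located minimum, by 1.1 kcal/mol, and going from the gas phase to the SMD (solvation model based on density) continuum model of acetonitrile at B3LYP-D3(BJ)/def2-SVP, in electronic energy, moves the barrier, counted from the reactant at its lowest located minimum, by 0.9 kcal/mol, which counts as about the same. The remaining pair reads as follows in the calculation: going from the gas phase to a conductor-like polarizable continuum model of toluene at B3LYP-D3(BJ)/def2-SVP, in electronic energy, moves the barrier, counted from the reactant at its lowest located minimum, by 0.6 kcal/mol, which counts as about the same, and going from the gas phase to the SMD (solvation model based on density) continuum model of toluene at B3LYP-D3(BJ)/def2-SVP, in electronic energy, moves the barrier, counted from the reactant at its lowest located minimum, by 0.5 kcal/mol, which counts as about the same.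

That leaves the end of the path. The step has a reaction energy in electronic energy between the minima at the two ends of the path at B3LYP-D3(BJ)/def2-SVP in the gas phase that comes to -5.8 kcal/mol. The step has a reaction energy in electronic energy between the minima at the two ends of the path at ωB97M-V/def2-TZVP//B3LYP-D3(BJ)/def2-SVP in the gas phase that comes to -8.0 kcal/mol.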